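What has to change here, bond by bond? In `C1COC(/[CH:7]=[CH:3]/[CH:8]=[CH:5]\[CH:4]=[CH2:9])O1` one new bond, C9-C7, forms between the two ends of the triene chain, so a ring closes. C9-C4, C5-C8 and C3-C7 each drop to a single bond. C4-C5 and C8-C3 each rise to a double bond. The outcome is `C1COC([C@H:7]2[CH2:9][CH:4]=[CH:5][CH:8]=[CH:3]2)O1`, a six-membered carbocycle that still carries the dioxolane ring on C7.

The drawing tells which bonds move and is silent on the cost. How high is the saddle point? And when somebody quotes "the barrier", which number is meant? A convention must be fixed at this point: energies are given in electronic energy at ωB97M-V/def2-TZVP//B3LYP-D3(BJ)/def2-SVP in the gas phase, unless something else is named, and a barrier is counted from the reactant at its lowest located minimum.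

On that footing the ring closure has a barrier in electronic energy above the reactant at its lowest located minimum at ωB97M-V/def2-TZVP//B3LYP-D3(BJ)/def2-SVP in the gas phase that comes to 29.6 kcal/mol.

Is the bare electronic energy the whole story? Zero-point energy is the vibrational energy that a molecule keeps even in its lowest vibrational state, and reactant and saddle point each hold their own amount of it. With that term included, the computed result is a barrier in electronic energy with zero-point energy above the reactant at its lowest located minimum at ωB97M-V/def2-TZVP//B3LYP-D3(BJ)/def2-SVP in the gas phase that comes to 29.4 kcal/mol.

What do the thermal terms do next? The calculation finds a barrier in enthalpy above the reactant at its lowest located minimum at ωB97M-V/def2-TZVP//B3LYP-D3(BJ)/def2-SVP in the gas phase that comes to 28.7 kcal/mol. As for the size of that correction, going from electronic energy to enthalpy at B3LYP-D3(BJ)/def2-SVP in the gas phase moves the barrier, counted from the reactant at its lowest located minimum, by 0.9 kcal/mol, which counts as about the same.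

And the free energy? The harmonic treatment leads to a barrier in free energy (harmonic, 1 atm) above the reactant at its lowest located minimum at ωB97M-V/def2-TZVP//B3LYP-D3(BJ)/def2-SVP in the gas phase that comes to 30.4 kcal/mol. For this correction, going from electronic energy to free energy (harmonic, 1 atm) at B3LYP-D3(BJ)/def2-SVP in the gas phase moves the barrier, counted from the reactant at its lowest located minimum, by 0.8 kcal/mol, which counts as about the same.

Does the standard state matter for a step with one molecule on either side? At the other standard state the same saddle point has a barrier in free energy (harmonic, 1 M) above the reactant at its lowest located minimum at ωB97M-V/def2-TZVP//B3LYP-D3(BJ)/def2-SVP in the gas phase that comes to 30.4 kcal/mol.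

One question is left: how are the softest vibrations handled? With the alternative treatment of those modes the step shows a barrier in free energy (low modes after Grimme, 1 atm) above the reactant at its lowest located minimum at ωB97M-V/def2-TZVP//B3LYP-D3(BJ)/def2-SVP in the gas phase that comes to 30.3 kcal/mol.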